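`FC(F)(F)[C:7]1=[C:6](C(F)(F)F)[C@:5]2(c3ccco3)O[C@H:4]1[CH:9]=[CH:8]2`

Question: which bonds have to be made and broken at C4, C5, C6, C7, C8 and C9 in `FC(F)(F)[C:7]1=[C:6](C(F)(F)F)[C@:5]2(c3ccco3)O[C@H:4]1[CH:9]=[CH:8]2>>FC(F)(F)[C:7]#[C:6]C(F)(F)F.c1coc(-[c:5]2o[cH:4][cH:9][cH:8]2)c1`, and what barrier does the calculation give for that step?

As drawn, from left to right, this step is a retro-Diels-Alder loss of an alkyne from a 7-oxanorbornadiene to a furan.

C5-C6 and C4-C7 are the two bonds that break, and both are single bonds of the six-membered carbon ring of the reactant. That ring runs C4, C7, C6, C5, C8, C9, and an oxygen atom bridges its two opposite atoms, C4 and C5, so the reactant is a bicycle with two five-membered rings that share the oxygen bridge. C4 and C5 are the bridgehead carbons. C4 bears one hydrogen. C5 bears a furan ring, attached through the ring carbon next to the oxygen of that furan, and this substituent ring stays untouched in the step. The reactant has two carbon-carbon double bonds. C7-C6 is one of them, with a trifluoromethyl group on each of its carbons; C8-C9 is the other, and each of its carbons bears one hydrogen. As drawn, no bond forms between atoms that were apart, and the remaining changes are changes of order. C7-C6 rises to a triple bond. C5-C8 rises to a double bond, C9-C4 rises to a double bond, and C8-C9 drops to a single bond. Two molecules leave the step. One is an alkyne that carries a trifluoromethyl group at each end. The other holds two furan rings joined by a single bond: the bridging oxygen now belongs to a new furan ring, whose C5 keeps the substituent furan and whose C4 keeps its hydrogen.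

The geometries come from B3LYP-D3(BJ)/def2-SVP; the barriers, electronic energies in the gas phase, count from the reactant at its lowest located minimum. This step's barrier is 27.8 kcal/mol at B3LYP-D3(BJ)/def2-SVP and 35.5 kcal/mol at ωB97M-V/def2-TZVP: it moves by +7.7 kcal/mol. For that change the class's median is +5.4 kcal/mol over 153 steps computed alike; eight of ten lie between +3.9 kcal/mol and +7.1 kcal/mol; this step lies over the upper end of that span. For a next step of this class computed alike: add the class's median to the barrier at B3LYP-D3(BJ)/def2-SVP and allow for 1.7 kcal/mol: so near the sum came to the barrier at ωB97M-V/def2-TZVP in eight of ten or more of these steps. Held against this step: the sum, 33.2 kcal/mol, lies 2.3 kcal/mol from the barrier at ωB97M-V/def2-TZVP, 35.5 kcal/mol: outside the allowance.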